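`COC(=O)[C:9](=[CH2:4])[CH2:3][S:7][C:5]#[N:6]>>COC(=O)[C:9]([CH2:4][N:6]=[C:5]=[S:7])=[CH2:3]`

`C[C:9](=[CH2:4])[CH2:3][S:7][C:5]#[N:6]>>C[C:9]([CH2:4][N:6]=[C:5]=[S:7])=[CH2:3]`

The pair shown is made of two reactions of a single class: from left to right as drawn, a [3,3]-sigmatropic rearrangement of an allylic cyanate or thiocyanate to an isocyanate or isothiocyanate each time.

The single change between the two reactions stands on C9: the methoxycarbonyl member bears a methoxycarbonyl group on that carbon, the methyl member a methyl group. On the left-hand side of each reaction stands an allylic thiocyanate: C9 is double-bonded to the methylene carbon C4 and single-bonded to the methylene carbon C3, C3 carries S7, and S7 carries the cyano group made of C5 and N6. On the right-hand side stands an allylic isothiocyanate: C4 carries N6 of a chain N6, C5, S7 with two double bonds, and C9 is double-bonded to C3. In both members the N6-C4 bond is new and the S7-C3 bond is gone. C5-S7 rises to a double bond, and so does C3-C9. C9-C4 drops to a single bond, and N6-C5 is a triple bond on the left-hand side and a double bond on the right-hand side. The varied group is bonded to C9 on both sides. C9 is thus itself an atom whose bonds change, and it stands next to C3 and C4, the carbon ends of the bond lost and the bond formed.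

What is compared throughout is the electronic reaction energy in the gas phase; two reaction energies within 1.0 kcal/mol of each other are too close to call; otherwise the more negative one is named as the lower; reactants and products keep the structures optimised at B3LYP-D3(BJ)/def2-SVP, at whichever level their energy is computed; either member's reaction energy is a difference between the reactant and the product, each at its lowest located minimum: right-hand side less left-hand side.

At M06-2X/def2-TZVP the reaction energy of the methoxycarbonyl member is -4.3 kcal/mol and that of the methyl member -5.7 kcal/mol; the two differ by 1.4 kcal/mol, with the methyl member the lower.

The methoxycarbonyl member has a reaction energy of -3.0 kcal/mol at ωB97M-V/def2-TZVP, the methyl member one of -3.8 kcal/mol, 0.8 kcal/mol from each other: no lower member is named.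

Subtracting the methoxycarbonyl member's reaction energy from the methyl member's gives the energy of a formal exchange: the methyl member's reaction forwards, the methoxycarbonyl member's backwards.

The step from M06-2X/def2-TZVP to ωB97M-V/def2-TZVP changes the reaction energy of the methoxycarbonyl member by +1.3 kcal/mol and that of the methyl member by +1.9 kcal/mol; the difference reads -1.4 kcal/mol at M06-2X/def2-TZVP and -0.8 kcal/mol at ωB97M-V/def2-TZVP and so changes by 0.6 kcal/mol.

In this class, where 206 pairs of 148 reactions are counted, signs aside, the median is 1.7 kcal/mol for a reaction energy's shift and 0.4 kcal/mol for a difference's change, and 0.7 kcal/mol bounds the change in eight pairs out of ten; of 148 pairs with a lower member at M06-2X/def2-TZVP, that member is still the lower at ωB97M-V/def2-TZVP in 142, the other one in none, and the call is too close in 6; this pair is part of that count.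

In the case of one more pair from this class, carry the difference at M06-2X/def2-TZVP over unchanged; eight times out of ten the difference at ωB97M-V/def2-TZVP lies within 0.7 kcal/mol of that; of the 148 ranked pairs the ranking survives in 142; one reaction energy alone shifts by 1.7 kcal/mol in the median, at least double the 0.4 kcal/mol of a difference; the accuracy of either level is not what these counts test.

This pair: a change of 0.6 kcal/mol in the difference, within the 0.7 kcal/mol that covers eight pairs in ten; and a ranking is possible at M06-2X/def2-TZVP (the methyl member lower) but not at ωB97M-V/def2-TZVP.

How often such an estimate holds was counted on some computed cases of the class; for further cases it may hold less often.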